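`CCC[C:3]1([N+:8](=[O:6])[O-:1])CCCC[CH2:5]1`

In the reactant a nitro group and a propyl chain share the ring carbon C3, and the next ring carbon, C5, is a methylene carrying H5: `CCC[C:3]1([N+:8](=[O:6])[O-:1])CCCC[CH2:5]1>>CCC[C:3]1=[CH:5]CCCC1.[N:8](=[O:6])[OH:1]`. The step drawn here, read from left to right, is a five-centre loss of nitrous acid from a nitroalkane. The molecule on the left, `CCC[C:3]1([N+:8](=[O:6])[O-:1])CCCC[CH2:5]1`, is a saturated ring of six carbons. C3 carries no hydrogen of its own. Within the nitro group, N8 has a formal positive charge, and O1 is drawn with a single bond to N8 and a formal negative charge. Through the bonds as drawn, the atoms O1, N8, C3, C5 and H5 run in a line, with O1 at one end and H5 at the other. On the right stand two molecules: `CCC[C:3]1=[CH:5]CCCC1`, a cyclohexene ring with the propyl chain on C3, and `[O:6]=[N:8][OH:1]`, nitrous acid. Two bonds break: C3-N8, between the ring and the nitro nitrogen, and H5-C5, between the ring and the hydrogen. One new bond appears: H5-O1 forms, putting the hydrogen on the oxygen drawn with the negative charge. C5-C3 rises to a double bond. C5 ends with one hydrogen on that double bond, and C3 with none. In the nitrous acid, N8 and O1 carry no formal charge. Energies, geometries and harmonic frequencies alike come from B3LYP-D3(BJ)/def2-SVP, gas phase; both reaction energies are differences between the separate, relaxed molecules of the two sides, product side less reactant side; throughout this class one molecule becomes two. In electronic energy the reaction energy is 26.8 kcal/mol, with zero-point energy 22.2 kcal/mol: this step's correction comes to -4.6 kcal/mol. The correction is a change in zero-point energy, the energy that every vibration keeps even at absolute zero: two molecules made from one have fewer vibrations together than the one had. Over all 8,900 computed steps in which one molecule becomes two, whatever their class, none larger than 27 non-hydrogen atoms, the corrections centre on a median of -3.7 kcal/mol, with four in five between -5.0 kcal/mol and -2.4 kcal/mol; a step of an unknown class can go by the rule by the count of molecules: take 3.7 kcal/mol off its electronic reaction energy, with a margin of 1.3 kcal/mol. Among 94 counted steps of this class the median correction is -4.4 kcal/mol; -4.7 kcal/mol to -3.8 kcal/mol holds four in five; this step lies inside that range. Knowing the class sharpens the estimate: take 4.4 kcal/mol off the electronic reaction energy of a further step to reach the one with zero-point energy, margin 0.6 kcal/mol (how far that range reaches from its median: at least four in five of the counted steps stay within that margin); neither margin says how accurate a reaction energy is at this level: each measures the spread of the correction. This step by the count of molecules: 23.1 kcal/mol, against 22.2 kcal/mol from the calculation, a gap of 0.9 kcal/mol, inside the count's margin of 1.3 kcal/mol. The class's rule, worked likewise: 26.8 kcal/mol less 4.4 kcal/mol gives 22.4 kcal/mol, and that lies 0.2 kcal/mol from the computed 22.2 kcal/mol, inside the class's margin of 0.6 kcal/mol; here the class's rule comes nearer.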